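On the reactant side stand a furan ring that carries a cyano group and a nitroso compound whose nitrogen bears a methyl group: `N#C[c:6]1[cH:9][cH:3]o[cH:5]1.C[N:8]=[O:1]>>C[N:8]1[C@H:3]2O[C@H:5]([C:6](C#N)=[CH:9]2)[O:1]1`. As for the names, partner A is `N#C[c:6]1[cH:9][cH:3]o[cH:5]1`, which bears C3, C5, C6 and C9, and partner B is `C[N:8]=[O:1]`, which bears O1 and N8. Two bonds form, C3-N8 and C5-O1, and the product is a bicycle with the furan oxygen as its bridge. In the calculation at the reactant end of the path the two partners lie side by side in one complex.

Bond by bond, the Wiberg order (IAO basis, at B3LYP-D3(BJ)/def2-SVP) at the reactant end of the path, then at the transition state, then at the product end: C3-N8 0.00, 0.68, 0.94; C5-O1 0.00, 0.37, 0.92; C9-C6 1.20, 1.44, 1.75; C3-C9 1.66, 1.12, 0.99; C6-C5 1.52, 1.25, 0.94; N8-O1 1.92, 1.32, 0.95.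

C3-N8 joins the nitroso nitrogen to the ring carbon next to the furan oxygen on the side away from the cyano group. C5-O1 joins the nitroso oxygen to the other carbon next to the furan oxygen, the neighbour of the cyano-bearing carbon. By the computed orders, among the bonds that form or break the one furthest along at the transition state is C3-N8, which forms, at 73% of its change in bond order; the one least far along is C5-O1, which forms, at 40%.

Again reactant end, transition state, product end of the path: the labelled atoms' IAO charges, at B3LYP-D3(BJ)/def2-SVP, in e: C3 0.03, 0.14, 0.16; C9 -0.19, -0.17, -0.14; C6 -0.11, -0.08, -0.07; C5 0.06, 0.16, 0.27; N8 0.09, 0.02, -0.08; O1 -0.24, -0.37, -0.32.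

O1 is the terminal oxygen of the nitroso group, bonded as drawn to N8 alone. In the computed charges, among the labelled atoms O1 has become more negative by 0.13 e on the way to the transition state, more than any other.

C5 and C3 are the two ring carbons that flank the furan oxygen, each bearing one hydrogen. On the furan side, among the labelled atoms C5 and C3 have become more positive on the way to the transition state, by 0.10 e and 0.11 e, more than any other.

For the furan with its cyano group counted whole, partner A as a whole bears a net charge of +0.23 e at the transition state: it has given up that much negative charge to the other partner.

The Wiberg orders of an atom's own changing bonds, summed at the reactant end of the path, then at the transition state, then at the product end: O1 (C5-O1 and N8-O1): 1.92, 1.69, 1.87, with its lowest value at the transition state; C5 (C5-O1 and C6-C5): 1.52, 1.62, 1.86, with a value at the transition state that is neither its lowest nor its highest by as much as 0.10; C3 (C3-N8 and C3-C9): 1.66, 1.80, 1.93, with a value at the transition state that is neither its lowest nor its highest by as much as 0.10.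

The reacting atoms close a ring of six at the endo transition state, and the calculation finds a barrier of 21.0 kcal/mol in electronic energy above the separated molecules at ωB97M-V/def2-TZVP//B3LYP-D3(BJ)/def2-SVP in the gas phase.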